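Question: which bonds change in `C/[CH:9]=[N:7]/O.C=[C:1](C)[NH2:8]>>C=[C:1](C)[N:7](O)[C@H:9](C)[NH2:8]`, and what barrier does this step carry? Answer: in `C/[CH:9]=[N:7]/O`, the oxime of acetaldehyde, C9 carries a methyl group and a hydrogen and is double-bonded to N7, which carries a hydroxyl group. In `C=[C:1](C)[NH2:8]`, an enamine, C1 carries a methyl group, a methylene end joined by a double bond, and the amino group whose nitrogen is N8. The class of this step gathers steps that start from two molecules, drawn from a public data set and recomputed at one level, in each of which, as here, two carbon-nitrogen bonds form, a carbon-nitrogen bond breaks and a carbon-nitrogen double bond becomes a single bond. Membership goes by the changing bonds and by which of them share an atom, not by what else the molecules bear; the largest member has 10 non-hydrogen atoms. The amino nitrogen N8 of the enamine binds to C9 of the oxime, and N8-C9 forms. C1-N8 breaks, which takes the amino group off C1. C1 binds to N7 in its place, and C1-N7 forms. The C9-N7 double bond drops to a single bond. At the saddle point the reacting atoms C1, N7, C9 and N8 form a ring of four atoms. The product `C=[C:1](C)[N:7](O)[C@H:9](C)[NH2:8]` is one molecule: N7 now bears three single-bonded neighbours, the hydroxyl oxygen, C1 and C9, and C9 bears N8 and N7 beside its methyl group and hydrogen. C9 is a stereocentre, drawn as one configuration. One level throughout, B3LYP-D3(BJ)/def2-SVP, geometries and harmonic frequencies included; 298.15 K, ideal gases at 1 atm each; in this class two molecules meet at the saddle point; each barrier is taken from the separated molecules. Three terms lead from the electronic barrier to the free energy of activation: zero-point energy, thermal enthalpy, and minus the temperature times the entropy, each as a change. For this step the calculation gives 55.8 kcal/mol in electronic energy and 69.9 kcal/mol in free energy: its correction is +14.1 kcal/mol. Two molecules become one unit at the saddle point, so free motion turns into vibration: the entropy term alone comes to +14.2 kcal/mol. +13.9 kcal/mol is the median correction over 102 of the class's steps, and +12.0 kcal/mol to +15.1 kcal/mol holds four in five of them; the step told here lies inside that range. With only the electronic barrier of a further step in hand: add 13.9 kcal/mol, keep 1.9 kcal/mol as margin; at least four of five counted steps lay inside. For this step the sum is 69.7 kcal/mol, the computed barrier 69.9 kcal/mol: a gap of 0.2 kcal/mol, inside the margin.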